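`C[C:5](=O)[N:6](O)[C:7](N)=[O:2]`

The ring of four reacting atoms at the saddle point of this step is made up of C5, N6, C7 and O2, and the step is drawn as `C[C:5](=O)[N:6](O)[C:7](N)=[O:2]>>C[C:5](=O)[O:2]/[C:7](N)=[N:6]/O`. A carbon-oxygen bond forms, a carbon-nitrogen bond breaks, a carbon-nitrogen single bond becomes a double bond and a carbon-oxygen double bond becomes a single bond: this step and the other members of its class, steps that start from one molecule, taken from two public data sets and computed anew, share this pattern of bonds. For the class it counts which bonds change and which of them share an atom, nothing else in the molecule; no member has more than 10 non-hydrogen atoms.

The reactant is a urea with two groups on one nitrogen, N6: a hydroxy group and an acetyl group. Its other nitrogen is an unsubstituted amino group on C7. C5 is the carbonyl carbon of the acetyl group; it bears a methyl group and a doubly bonded oxygen, and its third bond goes to N6. C7 is the urea carbon; it bears the amino group, is joined to N6 and holds O2 by a double bond. N6 carries no hydrogen, and O2 is bonded to C7 alone. In the drawing of the reactant the atoms O2, C7, N6 and C5 form an open chain, with C5 and O2 as its two unbonded ends. The step joins these ends: the new bond C5-O2 forms and N6-C5 breaks. N6-C7 rises to a double bond, and C7-O2 drops to a single bond. The product is an isomer of the reactant in which O2 links the acetyl group to C7, and N6 bears the hydroxy group as its only substituent beyond C7.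

The two barriers told here count from the minimum at the reactant end of the path; in this class one molecule passes through the saddle point; all at B3LYP-D3(BJ)/def2-SVP, geometries and harmonic frequencies too, as an ideal gas at 298.15 K and 1 atm. A free energy of activation holds more than the electronic barrier: the changes in zero-point energy and thermal enthalpy, and the entropy change times minus the temperature. In free energy the barrier of this step reads 33.9 kcal/mol, in electronic energy 34.6 kcal/mol: they differ by the correction, -0.7 kcal/mol. In the 111 steps counted for this class the median correction is -2.3 kcal/mol, four in five from -3.1 kcal/mol to -1.1 kcal/mol; this step's correction lies over that range. Taking 2.3 kcal/mol off the electronic barrier of each of these steps gave the one in free energy to within 1.2 kcal/mol in at least four cases in five: the margin to keep. On this step the rule predicts 32.3 kcal/mol, the calculation finds 33.9 kcal/mol, 1.6 kcal/mol away, outside the margin.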